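Look at this reaction with me, as if the structures were all you had: `COC(OC)[CH2:6][OH:4].C[C:7](CF)=[O:9]>>COC(OC)[CH:6]=[O:4].C[C@@H:7](CF)[OH:9]`. The forecaster pictured H6 moving as a hydride equivalent from C6 to C7. It pictured H4 moving as a proton from O4 to O9.

The step drawn here, read from left to right, is an uncatalysed transfer of two hydrogens from an alcohol to a carbonyl group. Partner A is `COC([CH2:6][OH:4])OC`, which bears H6, O4, C6 and H4, and partner B is `C[C:7](=[O:9])CF`, which bears C7 and O9. Now read the drawing. In partner A, C6 carries H6 and O4, and O4 carries H4. Next to C6 sits a carbon with two methoxy groups. In partner B, C7 is double-bonded to O9 and carries a methyl group and a fluoromethyl group. Which bonds must change? H6-C6 and O4-H4 break, and H6-C7 and H4-O9 form. C6-O4 rises to a double bond, and C7-O9 drops to a single bond.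

What would you expect from the structures alone? The forecaster reasoned that the hydride shift should set the barrier. The forecaster judged that the absence of a metal or acid to polarise the carbonyl would keep that barrier up. To the forecaster the group next to C6 would give the hydride no help. The forecaster reasoned that the fluoromethyl group would pull electron density from C7. It concluded that this should make C7 a better hydride acceptor. The forecaster concluded that the fluorine would bring the barrier toward the lower end of the range it assumed for an uncatalysed transfer.

The forecaster reasoned that a step close to thermoneutral should put H6 roughly midway between C6 and C7. It expected each of those two distances to be somewhat stretched. It also expected O4-H4 to be stretched only modestly, since proton transfer between oxygens should be easy. The forecaster concluded that the transition state would be central.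

Now the calculation. Where does it put the bond that H6 leaves? The optimised path has H6-C6 measuring 1.11 Å at the reactant end of the path and H6-C6 measuring 1.34 Å at the transition state. The forecast of 1.36 Å for H6-C6 came out 0.02 Å too long, which counts as a hit. And the bond that H4 leaves? Here the path has O4-H4 measuring 0.97 Å at the reactant end of the path and O4-H4 measuring 1.23 Å at the transition state. The forecast of 1.14 Å for O4-H4 came out 0.09 Å too short, which counts as a hit. You can now turn to the receiving ends. The saddle point has H6-C7 measuring 1.36 Å and H4-O9 measuring 1.15 Å. The path ends with H6-C7 measuring 1.11 Å at the product end of the path and H4-O9 measuring 0.97 Å.

How far has each bond come? The charges are IAO charges and the bond orders are of Wiberg's kind, in the IAO basis, at B3LYP-D3(BJ)/def2-SVP. For the two bonds that break, the bond order of H6-C6 at the transition state, 0.47, is larger than that of O4-H4, 0.40. On the forming side, the bond order of H6-C7 at the transition state, 0.45, and that of H4-O9, 0.48, are about the same. The two carbon-oxygen bonds show a C6-O4 bond order of 1.34 at the transition state and a C7-O9 bond order of 1.27. Put as progress, H6-C6 stands at 50% of its change in bond order, and H6-C7 stands at 48% of its change in bond order. H6-C6 and H6-C7 are about equally far along at the transition state. For the pair at H4, O4-H4 stands at 54% of its change in bond order at the transition state, and H4-O9 stands at 55% of its change in bond order. H4-O9 and O4-H4 are about equally far along at the transition state. The four forming and breaking bonds have made 52% of their change in bond order on average at the transition state. The blind forecast that the transition state would be central holds: this is a central transition state.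

Does the path pause anywhere on the way? Along the path the bonds change in one stage. Along the path O4-H4 and H6-C6 change together, and along the path H4-O9 and H6-C7 change together. Which way does charge run? Partner A has given up 0.19 e of charge at the transition state, and partner B has taken up 0.19 e of charge at the transition state. The atom C6 carries a charge of -0.04 e on C6 at the reactant end of the path and a charge of 0.12 e on C6 at the transition state.

Now the energy. Energies are given in electronic energy at ωB97M-V/def2-TZVP//B3LYP-D3(BJ)/def2-SVP in the gas phase and a barrier is counted from the separated molecules, unless something else is named. What does it cost to bring the two partners to this geometry? The 55.1 kcal/mol of electronic energy to distort partner A, the 17.9 kcal/mol of electronic energy to distort partner B and the electronic interaction energy of -51.8 kcal/mol between them add up to the barrier of 21.2 kcal/mol in electronic energy above the separated molecules at B3LYP-D3(BJ)/def2-SVP in the gas phase. Within that balance, the electronic distortion energy of partner A at B3LYP-D3(BJ)/def2-SVP in the gas phase, 55.1 kcal/mol, is larger than that of partner B, 17.9 kcal/mol. The step as drawn comes with a reaction energy of 6.0 kcal/mol in electronic energy between the separate, relaxed molecules of the two sides at ωB97M-V/def2-TZVP//B3LYP-D3(BJ)/def2-SVP in the gas phase. At this level, that is more uphill than the forecaster's guess of a step close to thermoneutral. And how high is the climb itself? Here the calculation arrives at a barrier that comes to 31.5 kcal/mol in electronic energy above the separated molecules at ωB97M-V/def2-TZVP//B3LYP-D3(BJ)/def2-SVP in the gas phase. The blind forecast of 33.0 kcal/mol for the barrier in electronic energy above the separated molecules at ωB97M-V/def2-TZVP//B3LYP-D3(BJ)/def2-SVP in the gas phase came out 1.5 kcal/mol too high, which counts as a hit.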